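The forecaster thought first of a push-pull alkene with a methoxy group on one end and a cyano group on the other. We write the step out on the board: `Br[C:3]([CH:7]=[CH2:6])=[CH2:2].CO/[CH:5]=[CH:4]/C#N>>CO[C@H:5]1[CH2:2][C:3](Br)=[CH:7][CH2:6][C@@H:4]1C#N`. The step drawn here, read from left to right, is a Diels-Alder reaction. Partner A is `[CH2:6]=[CH:7][C:3](=[CH2:2])Br`, which bears C2, C3, C6 and C7, and partner B is `CO/[CH:5]=[CH:4]/C#N`, which bears C4 and C5.

Let us read the drawing slowly. Two bonds form, C6-C4 and C2-C5, and they close a ring of six atoms in the product. In the same step C7-C3 rises to a double bond. C3-C2, C6-C7 and C4-C5 each drop to a single bond. The cyano group stands on C4, the methoxy group on C5 and the bromine on C3.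

The forecaster mistakenly reasoned that the cyano group would make C4 the electrophilic end of the alkene, when that end is in fact the far carbon, C5. It reasoned that the methoxy group would temper that pull. It thought that C6 would be the more nucleophilic end of partner A because C6 lies remote from bromine, but this is probably mistaken too, as the usual picture makes C2 the more nucleophilic end. The forecaster expected C6-C4 to run ahead of C2-C5 at the transition state. Because the methoxy group should partly cancel the help of the cyano group, the forecaster expected a barrier somewhat above that of a simple cyano alkene. It judged that the bromine would add only mild help. The forecaster concluded that neither new bond would be close to its final length. The transition state should therefore be central.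

Now we open the calculation. Unless something else is named, an energy here is an enthalpy at ωB97M-V/def2-TZVP on geometries from B3LYP-D3(BJ)/def2-SVP in the gas phase and a barrier is counted from the separated molecules. The path computed for this step runs through the endo saddle point, though the exo one is lower in energy. We mark the saddle point on the board, and it carries a single imaginary frequency of 540i cm-1. The path runs in one stage.

How high is the climb? On the geometries optimised at B3LYP-D3(BJ)/def2-SVP, the saddle point's and those of the minima on both sides, the barrier in enthalpy above the separated molecules in the gas phase comes to 19.4 kcal/mol at B3LYP-D3(BJ)/def2-SVP, 24.9 kcal/mol at M06-2X/def2-TZVP, 20.0 kcal/mol at PBE0-D3(BJ)/def2-TZVP, 26.4 kcal/mol at ωB97X-D/def2-TZVP and 25.4 kcal/mol at ωB97M-V/def2-TZVP. The blind forecast of 21.0 kcal/mol for the barrier in enthalpy above the separated molecules at ωB97M-V/def2-TZVP//B3LYP-D3(BJ)/def2-SVP in the gas phase was 4.4 kcal/mol too low.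

What does reaching the saddle point cost each molecule? Here the electronic distortion energy of partner A at B3LYP-D3(BJ)/def2-SVP in the gas phase, 21.0 kcal/mol, is larger than that of partner B, 14.3 kcal/mol. Against that cost we set an electronic interaction energy of -16.3 kcal/mol between the two distorted partners at the transition state at B3LYP-D3(BJ)/def2-SVP in the gas phase. We glance next at the frontier orbitals of the two molecules. The gap from the HOMO of partner A to the LUMO of partner B at B3LYP-D3(BJ)/def2-SVP, 5.7 eV, and the gap from the HOMO of partner B to the LUMO of partner A at B3LYP-D3(BJ)/def2-SVP, 5.5 eV, are about the same. Across the whole step we write down a reaction energy of -38.7 kcal/mol in enthalpy between the separate, relaxed molecules of the two sides at ωB97M-V/def2-TZVP//B3LYP-D3(BJ)/def2-SVP in the gas phase.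

We turn now to the two new bonds in the optimised structure. The calculation has C6-C4 at 2.22 Å at the transition state. The forecast of 2.15 Å for C6-C4 was 0.07 Å too short, which counts as a hit. The other new bond comes out with C2-C5 at 2.25 Å. The forecast of 2.45 Å for C2-C5 was 0.20 Å too long. For scale we add C6-C4 at 1.54 Å at the product end of the path and C2-C5 at 1.54 Å.

Lengths alone leave us wanting a second measure. Bond orders are Wiberg bond orders in the IAO basis and charges are IAO charges, at B3LYP-D3(BJ)/def2-SVP. The two new bonds carry a bond order of 0.36 for C6-C4 at the transition state and a bond order of 0.36 for C2-C5. The three bonds of the old four-carbon chain read a bond order of 1.36 for C7-C3, a bond order of 1.48 for C6-C7 and a bond order of 1.49 for C3-C2. The alkene link of partner B stands at a bond order of 1.36 for C4-C5. Along the path C6-C4 and C2-C5 change together.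

One last question stays on the board: where on the path does the saddle point sit? The two forming bonds have made 37% of their change in bond order on average at the transition state. The blind forecast that the transition state would be central does not hold: the saddle point is early.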